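The reaction as drawn is `[C@@]12(C)O[C@@H:6]([C@H]3[C@@H](C[C@@H]1O)[C@@H]2C(OC3)=O)OC.C1(=O)[N:7](C(=O)c2ccccc12)[O:8]>>O1C[C@H]2[C:6](O[C@]3([C@H]([C@@H]2C[C@@H]3O)C1=O)C)OC.O=C1c2ccccc2C(=O)[N:7]1[OH:8]`. The substrate carries H6 on C6, and C6 also bears a methoxy group and a ring oxygen. In the phthalimide oxyl, the radical oxygen O8 is bonded to N7. On the right side, O8 bears the former H6 and C6 has no hydrogen. The bond H6-O8 forms and C6-H6 breaks.

As drawn, the step is a hydrogen atom transfer to the phthalimide N-oxyl radical.

The forecaster was given the drawings, the changing bonds, the method and what was asked, and no number.

What barrier should this step have? The forecaster reasoned that the lone pairs of the two oxygens on C6 would stabilise the developing radical. It reasoned that this should weaken the bond to H6 and lower the barrier. The forecaster thought the transition state should have some polar character, with partial positive charge on C6 and partial negative charge on the oxyl fragment. The forecaster expected the new oxygen-hydrogen bond to be about as strong as the bond that breaks, or slightly weaker. The forecaster concluded that the step should be roughly thermoneutral, probably slightly uphill. The forecaster assumed that contacts between the two partners would be partly lost at the transition state, and that this would raise the barrier. The forecaster weighed these points and guessed a value.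

Where should H6 stand at the saddle point? The forecaster expected a roughly thermoneutral step to place it near the centre between C6 and O8. It reasoned that the intrinsically shorter oxygen-hydrogen bond would make the distance to O8 the shorter one. It argued that a slightly uphill step should give a slightly late transition state. The forecaster guessed one length for each of the two bonds.

How high does the barrier lie? Gas-phase electronic energy is meant, counted from the complex of the two partners. Both geometries and energies were computed with the neural network potential OrbMol v2. The potential was built to copy ωB97M-V with def2-TZVPD. Every electronic energy includes a correction from a small network trained on similar steps at the potential's target DFT level. This step has a barrier of 18.3 kcal/mol. The blind guess of 12.5 kcal/mol for the barrier came out 5.8 kcal/mol too low. Only one starting conformer and arrangement of the partners was followed.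

What lengths do the bonds have? The bond N7-O8 is drawn single on both sides, and the three structures give N7-O8 at 1.25 Å at the reactant end, an N7-O8 distance of 1.32 Å at the transition state and an N7-O8 distance of 1.36 Å at the product end of the path.

The bond that breaks shows C6-H6 of length 1.10 Å at the path's start and a C6-H6 distance of 1.30 Å in the transition state. The guess of 1.30 Å for C6-H6 proved right to the printed digit.

The bond that forms shows an H6-O8 separation of 0.99 Å at the product end and an H6-O8 distance of 1.28 Å in the transition structure. The guess of 1.21 Å for H6-O8 turned out 0.07 Å too short. The electronic energies hold no zero-point energy, while a hydrogen moves in this step.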